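The question is how high the barrier of the step `[CH:3]#[N+:4][CH2-:8].CCC(=O)/[CH:7]=[CH:1]/C>>CCC(=O)[C@@H:7]1[CH:3]=[N:4][CH2:8][C@H:1]1C` stands, how long its two forming bonds are at the transition state, and how far along the path that transition state lies.

On seeing the structures, the forecaster pictured a linear three-atom dipole whose methylene end C8 would carry the negative charge and whose nitrile carbon C3 would be electrophilic. The step drawn here, read from left to right, is a 1,3-dipolar cycloaddition of a nitrile ylide to an alkene. Partner A is `[CH:3]#[N+:4][CH2-:8]`, which bears C3, N4 and C8, and partner B is `C/[CH:1]=[CH:7]/C(=O)CC`, which bears C1 and C7. Partner A is a chain of three heavy atoms, C3, N4 and C8, with a formal positive charge on N4 and a formal negative charge on C8. Partner B carries a ketone group on C7 and a methyl group on C1, and C7-C1 is its double bond. Two bonds form, C3-C7 and C8-C1. C7-C1 drops to a single bond, and C3-N4 drops from a triple to a double bond. The product as drawn has a five-membered ring with one nitrogen in it.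

The forecaster reasoned that the new bonds C3-C7 and C8-C1 should make the step release much energy. The forecaster concluded that the transition state should therefore stand early with both new bonds still long. The forecaster reasoned that the ketone group would draw electron density out of the double bond and make C1 the electrophilic site. The forecaster expected C7 to be the place where negative charge could rest on the carbonyl. The forecaster expected the nucleophilic C8 to attack C1 and the electrophilic C3 to close onto C7. The forecaster judged that C8-C1 should be noticeably shorter than C3-C7 at the transition state. The forecaster reasoned that so reactive a dipole should meet a low barrier with an activated alkene, and that the methyl group on C1 should raise it slightly.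

How high is the climb? Unless the sentence names something else, read every energy as electronic energy at ωB97M-V/def2-TZVP on geometries from B3LYP-D3(BJ)/def2-SVP in the gas phase and every barrier as measured from the separated molecules. With the saddle point and the minima on both sides kept as optimised at B3LYP-D3(BJ)/def2-SVP, the barrier in electronic energy above the separated molecules in the gas phase comes to 2.5 kcal/mol at B3LYP-D3(BJ)/def2-TZVP, 2.1 kcal/mol at M06-2X/6-311+G(d,p), 5.2 kcal/mol at ωB97X-D/def2-TZVP and 3.6 kcal/mol at ωB97M-V/def2-TZVP. The blind forecast of 9.0 kcal/mol for the barrier in electronic energy above the separated molecules at ωB97M-V/def2-TZVP//B3LYP-D3(BJ)/def2-SVP in the gas phase turned out 5.4 kcal/mol too high. For the step as a whole the calculation arrives at a reaction energy of -72.7 kcal/mol at ωB97M-V/def2-TZVP//B3LYP-D3(BJ)/def2-SVP in the gas phase, in electronic energy, between the separate, relaxed molecules of the two sides.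

What does it cost to bend the partners into their saddle-point shapes? The electronic distortion energy of partner B at B3LYP-D3(BJ)/def2-SVP in the gas phase, 5.2 kcal/mol, is smaller than that of partner A, 11.4 kcal/mol. Set against that cost is an electronic interaction energy of -15.7 kcal/mol between the two distorted partners at the transition state at B3LYP-D3(BJ)/def2-SVP in the gas phase. How do the frontier orbitals of the two partners stand? The gap from the HOMO of partner B to the LUMO of partner A at B3LYP-D3(BJ)/def2-SVP, 6.3 eV, is larger than the gap from the HOMO of partner A to the LUMO of partner B at B3LYP-D3(BJ)/def2-SVP, 4.4 eV.

The next matter is the geometry of the saddle point. The optimised structures give C3-C7 at 1.53 Å at the product end of the path and C3-C7 at 2.53 Å at the transition state. The forecast of 2.55 Å for C3-C7 turned out 0.02 Å too long, which counts as a hit. For the other forming bond the computed pair is C8-C1 at 1.55 Å at the product end of the path and C8-C1 at 2.32 Å at the transition state. The forecast of 2.20 Å for C8-C1 turned out 0.12 Å too short, which counts as a hit.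

What remains is the look of the transition state. By bond order is meant the Wiberg bond order in the IAO basis, by charge the IAO charge, at B3LYP-D3(BJ)/def2-SVP. On the side of the charges, partner A has given up 0.15 e of charge at the transition state, and partner B has taken up 0.15 e of charge at the transition state. The bonds inside the partners show a bond order of 1.58 for C7-C1 at the transition state and a bond order of 1.43 for N4-C8. The two forming bonds reach a bond order of 0.18 for C3-C7 and a bond order of 0.29 for C8-C1. C3-C7 stands at 19% of its change in bond order, and C8-C1 stands at 29% of its change in bond order. On average the two forming bonds stand at 24% of their change in bond order. The blind forecast that the transition state would be early holds: the saddle point is early.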